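At the reactant end of the path stand two separate molecules, `CC(C)[C:5]#[N+:3][O-:4]` and `C[C:6](F)=[CH2:1]`. In the former, an isopropyl group sits on C5, which is drawn with a triple bond to N3; N3 carries the formal positive charge and the terminal O4 the formal negative one. In the latter, C6 bears a methyl group and a fluorine and is doubly bonded to the methylene carbon C1. The product is `CC(C)[C:5]1=[N:3][O:4][CH2:1][C@:6]1(C)F`, a five-membered ring in which C5, N3, O4, C1 and C6 are all ring members.

Reading the two sides against each other gives the list of changes. C5-C6 forms and O4-C1 forms, and these two new bonds close the ring. C5-N3 drops to a double bond. C6-C1 drops to a single bond. The fluorine and the methyl group stay on C6, which becomes a stereocentre in the product, and the isopropyl group stays on C5. In the transition state the reacting atoms form a ring of five atoms.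

Three questions are left open by the drawings. Where on the path does the transition state lie? How long are the two new contacts there, and what bond orders do they carry? How high is the barrier?

Two conventions are needed for what comes next. For the energies, unless something else is named, an energy here is an electronic energy at B3LYP-D3(BJ)/def2-SVP in the gas phase, and a barrier is counted from the complex of the two partners. For the bonding, by bond order is meant the Wiberg bond order in the IAO basis, by charge the IAO charge.

The place to look at on the way from the reactant end is the top of the energy profile, and in the molecule the two contacts that close the ring, one at the carbon end of the three-atom unit and one at its oxygen end. The calculation finds that at 35% of the stretch of the path in which the bonds change the electronic energy at B3LYP-D3(BJ)/def2-SVP in the gas phase is 21.1 kcal/mol above the complex of the two partners, with C5-C6 at 2.16 Å (bond order 0.32), O4-C1 at 2.27 Å (0.26). As to the location of that point, judged by how far the bond changes have come, the transition state is early. On the course of the bonding changes as a whole, along the path the bonds change in one stage.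

Beyond the top, the same two distances remain the thing to watch, now on the product side of the profile, where the ring is closing. In the computed path, at 75% of the stretch of the path in which the bonds change the electronic energy at B3LYP-D3(BJ)/def2-SVP in the gas phase is 1.4 kcal/mol below the complex of the two partners, with C5-C6 at 1.71 Å (bond order 0.83), O4-C1 at 1.91 Å (0.70).

What remains is the height of the barrier. The path's own top corresponds to a 21.1 kcal/mol barrier in electronic energy above the complex of the two partners at B3LYP-D3(BJ)/def2-SVP in the gas phase. A single-point evaluation on the same geometries yields a 24.0 kcal/mol barrier in electronic energy above the complex of the two partners at ωB97M-V/def2-TZVP//B3LYP-D3(BJ)/def2-SVP in the gas phase.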